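The bonds to make and break are read off the atom labels in `CC(=O)Oc1ccc(/[N:9]=[CH:6]/[C:5](C)=[N+:2]=[N-:4])cc1>>CC(=O)Oc1ccc(-[n:9]2[cH:6][c:5](C)[n:2][n:4]2)cc1`. As drawn, from left to right, this step is a ring closure of an alpha-diazoimine to a 1,2,3-triazole. N9-N4 forms, and it is the one new bond on the product side; no bond is gone there. With the product ring written in localised bonds, N9-C6 and C5-N2 drop to single bonds and C6-C5 rises to a double bond. The reactant is an open chain on a benzene ring, and the acetoxy group sits on the benzene carbon opposite the chain. N9 is the imine nitrogen, bonded to a benzene carbon and doubly bonded to C6. C6 carries one hydrogen and is joined by a single bond to C5. C5 carries a methyl group and is the carbon of the diazo group. In that group N2 is the middle nitrogen, bonded to C5 and bearing the formal positive charge, while N4 is the end nitrogen, bearing the formal negative charge and bonded to N2 alone. In the product, N4 is bonded to N9, and the chain N9, C6, C5, N2, N4 has become a ring. That ring has five members, three of them nitrogen and two carbon. Both formal charges are gone on the product side, and the molecule is neutral overall on each side. N9 in the product has N4, C6 and the benzene carbon as its three partners. One set of geometries, optimised at B3LYP-D3(BJ)/def2-SVP, serves both levels; electronic energies in the gas phase are used throughout; by reaction energy is meant the difference between the minima at the two ends of the path. This step's reaction energy is -21.0 kcal/mol at B3LYP-D3(BJ)/def2-SVP and -25.3 kcal/mol at ωB97M-V/def2-TZVP; the shift is -4.3 kcal/mol. Within the class, over 38 counted steps, the shift has its median at -5.1 kcal/mol; -5.4 kcal/mol to -4.7 kcal/mol holds eight of ten; among those counted, this step lies over that span. For a further step in this class, the estimate of the reaction energy at ωB97M-V/def2-TZVP is the value at B3LYP-D3(BJ)/def2-SVP less 5.1 kcal/mol; the margin is 0.4 kcal/mol (how far the span above reaches from its median); the margin is on the shift between the two levels alone, not on how accurate either level is. This step by the rule: -21.0 kcal/mol less 5.1 kcal/mol comes to -26.1 kcal/mol; the value computed at ωB97M-V/def2-TZVP is -25.3 kcal/mol; the difference, 0.8 kcal/mol, is outside the margin.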